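`CN(C)C(=O)[CH:2]=[N+:4]=[N-:1].CS[C:3]#[C:7]C`

Good morning, everyone, and please look at the drawing with me. Begin with the chain C2, N4, N1. C2 carries one hydrogen and a dimethylamide group, and it is double-bonded to N4. N4 bears a formal plus charge, and the terminal nitrogen N1 bears a formal minus charge. Now the second molecule. C3 and C7 are joined by a triple bond, C3 carries a methylthio group and C7 carries a methyl group. Here is the reaction as drawn: `CN(C)C(=O)[CH:2]=[N+:4]=[N-:1].CS[C:3]#[C:7]C>>CS[C:3]1=[C:7](C)[N:1]=[N:4][C@H:2]1C(=O)N(C)C`. As drawn, from left to right, this step is a 1,3-dipolar cycloaddition of a diazo compound to an alkyne.

What can you read off that line? C2 becomes bonded to C3 and N1 becomes bonded to C7, so two new bonds form: C2-C3 and N1-C7. The molecule on the right of the arrow is a ring of five atoms and has no formal charges. Walk round it and you meet C2, C3, C7, N1 and N4. The methylthio group stays on C3, the methyl group stays on C7, and the dimethylamide group and the hydrogen stay on C2. C2-N4 drops to a single bond. C3-C7 is a triple bond on the left of the arrow and a double bond on the right.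

The drawing ends there, and for the rest you need the calculation. Two conventions come along with it. By bond order is meant the Wiberg bond order in the IAO basis. Energies are given in electronic energy at B3LYP-D3(BJ)/def2-SVP in the gas phase and a barrier is counted from the complex of the two partners, unless something else is named. Along the path the bonds change in one stage.

Where does the transition state lie? 34% of the stretch of the path in which the bonds change lies before the transition state. And how far have the bond changes come there? Judged by how far the bond changes have come at the transition state, 28% on average (under 40% early, over 60% late), the transition state is early; the per cent of the stretch says where it lies on the way, which is another measure. How high is the climb to it? You meet a barrier that comes to 24.0 kcal/mol above the complex of the two partners, in electronic energy at B3LYP-D3(BJ)/def2-SVP in the gas phase. Beside that figure stands a barrier that comes to 26.0 kcal/mol above the complex of the two partners, in electronic energy at ωB97M-V/def2-TZVP//B3LYP-D3(BJ)/def2-SVP in the gas phase.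

Now walk on along the path with your eye on the two new bonds. How do C2-C3 and N1-C7 stand further along? At 50% of the stretch of the path in which the bonds change, the electronic energy at B3LYP-D3(BJ)/def2-SVP in the gas phase is 19.9 kcal/mol above the complex of the two partners, with C2-C3 at 2.09 Å (bond order 0.52), N1-C7 at 2.03 Å (0.51). And how do C2-C3 and N1-C7 stand at the close of that stretch? At 100% of that stretch the energy is -26.5 kcal/mol, with C2-C3 at 1.57 Å (bond order 0.96), N1-C7 at 1.49 Å (1.03). The path goes on beyond the point at 100% of that stretch: the energy there is still 14.0 kcal/mol above the minimum at the product end of the path. The calculation gives a -40.5 kcal/mol reaction energy between the minima at the two ends of the path, in electronic energy at B3LYP-D3(BJ)/def2-SVP in the gas phase.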